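Which bonds change, and between which labelled atoms, in `COC(=O)C[N+:4](=[CH2:1])[O-:8].C/[CH:9]=[CH:5]/C=O>>COC(=O)C[N:4]1[CH2:1][C@@H:9](C)[C@H:5](C=O)[O:8]1`? On the nitrone, N4 is formally positive and carries O8, which is formally negative, as well as a methylene group bearing the methyl ester; C1, at the far end of the double bond to N4, carries two hydrogens. On the alkene, C9 carries a methyl group and one hydrogen, C5 carries a formyl group and one hydrogen, and these two groups are drawn trans across C9-C5. As drawn, from left to right, this step is a 1,3-dipolar cycloaddition of a nitrone to an alkene. Two bonds form: C1-C9 joins the methylene end of the nitrone to the methyl-bearing alkene carbon, and O8-C5 joins the oxygen to the formyl-bearing carbon. C1-N4 drops to a single bond, and C9-C5 drops to a single bond. The product is a saturated ring of five atoms, N4, C1, C9, C5 and O8, in which N4 and O8 carry no formal charge. C9 and C5 are stereocentres there, each drawn with a defined configuration. The transition state is exo, with the formyl group as reference group, and s-cis at the carbonyl group on C5. As its zero a barrier has the separated molecules; all barriers rest on electronic energies from B3LYP-D3(BJ)/def2-SVP; the structures are the gas-phase ones throughout, and a solvent model is laid on them in single-point calculations. This step has a barrier of 2.9 kcal/mol in the gas phase and one of 7.3 kcal/mol in a conductor-like polarizable continuum model of acetonitrile, a shift of +4.4 kcal/mol with the change of medium. In the class as counted, 489 steps, the median shift of the barrier is +3.0 kcal/mol; eight of ten lie between +1.6 kcal/mol and +4.4 kcal/mol; this step belongs to those counted and lies at the upper edge of that span. Turning to a further step of this class, the barrier in the gas phase plus 3.0 kcal/mol serves as the estimate of the one in the conductor-like model of acetonitrile, plus or minus 1.4 kcal/mol, the farthest that the span runs from its median; the margin tells how well the one medium's barrier can stand in for the other's, nothing on the continuum model's accuracy. For the step at hand, 2.9 kcal/mol plus 3.0 kcal/mol gives 5.9 kcal/mol; in the conductor-like model of acetonitrile the calculation finds 7.3 kcal/mol; the gap, 1.4 kcal/mol, lies inside the margin; with nothing added the gap would be 4.4 kcal/mol. With the geometries unchanged, a better level, ωB97M-V/def2-TZVP, gives this step a gas-phase barrier of 10.4 kcal/mol.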